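The ring of atoms in which the bonds change can be read from the labels of the reaction `FC(F)(F)c1cccc([N:7]=[N+:5]=[N-:6])c1.[CH2:4]=[CH2:8]>>FC(F)(F)c1cccc([N:7]2[N:5]=[N:6][CH2:8][CH2:4]2)c1`. The three azide nitrogens N7, N5 and N6 and the two alkene carbons C4 and C8 are the reacting atoms, and at the saddle point they form a ring of five atoms. As drawn, from left to right, this step is a 1,3-dipolar cycloaddition of an azide to an alkene. N7 carries the benzene ring, and the trifluoromethyl group stands meta to the azide on that ring, outside the reacting atoms. Each end of the azide chain receives a new bond to one alkene carbon: N7-C4 forms at one end and N6-C8 forms at the other. In the drawn product, C4-C8 has dropped to a single bond, and so has N7-N5.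

The saddle point and the minima on both sides were optimised at B3LYP-D3(BJ)/def2-SVP, and every other level named here is a single point on those structures. How high is the barrier at the level of the optimisation? What do the single points give for this saddle point, and how far do their numbers lie from that value? The level is B3LYP-D3(BJ)/def2-SVP in the gas phase, the energies are given in electronic energy and a barrier is counted from the separated molecules, unless something else is named. For the level of the optimisation, the calculation arrives at a 12.7 kcal/mol barrier at B3LYP-D3(BJ)/def2-SVP in the gas phase, in electronic energy, above the separated molecules. One single point on this saddle point returns a 16.0 kcal/mol barrier at B3LYP-D3(BJ)/def2-TZVP//B3LYP-D3(BJ)/def2-SVP in the gas phase, in electronic energy, above the separated molecules. The other single point returns a 15.9 kcal/mol barrier at B3LYP/6-31G(d)//B3LYP-D3(BJ)/def2-SVP in the gas phase, in electronic energy, above the separated molecules.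

What of the energy between the two ends of the step, with the ring product set against the azide and the alkene? The optimisation level yields a reaction energy of -30.3 kcal/mol at B3LYP-D3(BJ)/def2-SVP in the gas phase, in electronic energy, between the separate, relaxed molecules of the two sides. The single point taken above in second place yields a reaction energy of -24.0 kcal/mol at B3LYP-D3(BJ)/def2-TZVP//B3LYP-D3(BJ)/def2-SVP in the gas phase, in electronic energy, between the separate, relaxed molecules of the two sides. The remaining single point yields a reaction energy of -27.5 kcal/mol at B3LYP/6-31G(d)//B3LYP-D3(BJ)/def2-SVP in the gas phase, in electronic energy, between the separate, relaxed molecules of the two sides.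

Back at the saddle point, the barriers can now be set against the level of the optimisation, one single point at a time. For the single point whose name differs from that level in the basis set alone, going from B3LYP-D3(BJ)/def2-SVP to B3LYP-D3(BJ)/def2-TZVP//B3LYP-D3(BJ)/def2-SVP, in electronic energy in the gas phase, raises the barrier, counted from the separated molecules, by 3.3 kcal/mol. For the remaining single point, going from B3LYP-D3(BJ)/def2-SVP to B3LYP/6-31G(d)//B3LYP-D3(BJ)/def2-SVP, in electronic energy in the gas phase, raises the barrier, counted from the separated molecules, by 3.2 kcal/mol.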